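At first glance the thought goes to the ring: `n1(cnc2c1CCCC2)-c1ccc(cc1)-[c:6]1[c:2]([cH:9][c:3]([O:11][C:1](C)([CH:8]=[CH2:4])C)[n:7][n:10]1)C>>[C:1](=[CH:8][CH2:4][C@H:9]1[C:3]([N:7]=[N:10][C:6](c2ccc(-n3c4CCCCc4nc3)cc2)=[C:2]1C)=[O:11])(C)C`. The forecaster reasoned that the ring would give up its stable bonding in the product, and it concluded that the transition state should sit fairly late. As drawn, the step is a Claisen rearrangement of an allyl aryl ether.

In the reactant O11 links ring carbon C3 to C1, which carries two methyl groups and the vinyl carbons C8 and C4. The ring has six atoms, two of them adjacent nitrogens; C2 carries a methyl group and C6 an aryl group. In the product C1-O11 is gone and a new C4-C9 bond stands at a ring carbon that keeps its hydrogen. O11-C3 becomes double, as do N10-N7, C8-C1 and C2-C6. C4-C8, C9-C2, C3-N7 and C6-N10 drop to single bonds.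

The forecaster expected two features to ease the barrier. It reasoned that C1 is tertiary, so the breaking bond should be weak. It argued that the two methyl groups should stabilise the positive character of the allyl part, and it expected them to gain a more substituted alkene in the product. The forecaster thought the electron-poor ring should make O11 a better leaving group, since the ring could carry the negative charge. Against that, the forecaster judged C9 a weak nucleophile, and it judged the azo-containing product costly.

For the geometry, the forecaster pictured a dissociative transition state with an allyl-like fragment. It expected C1-O11 to be strongly stretched, and it expected the late character to keep C4-C9 from growing very long. The forecaster concluded that both partial bonds should have similar lengths.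

Now to the calculation. Barriers count from the starting minimum, in gas-phase electronic energy. The energies and structures rest on OrbMol v2, which is a neural network potential.

For the overall change the calculation gives a 17.1 kcal/mol reaction energy, between the two end minima. The climb to the saddle point comes out as a 39.7 kcal/mol barrier. The blind forecast of 29.0 kcal/mol for the barrier lies 10.7 kcal/mol under the calculated value. The barrier rests on one starting conformer.

Take the new bond. The product has C4-C9 at 1.56 Å at the product end. The saddle point shows C4-C9 measuring 2.15 Å in the transition structure, and the guess of 2.30 Å for C4-C9 is 0.15 Å longer than the calculated value.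

GFN2-xTB provided the bond orders, of Wiberg's kind. At C3 the transition state has O11-C3 with a bond order of 1.49 at the saddle point and C3-N7 with a bond order of 1.16. Across the ring stand C9-C2 with a bond order of 1.28, C2-C6 with a bond order of 1.45 and C6-N10 with a bond order of 1.27. The two nitrogens have N10-N7 with a bond order of 1.56. On the allyl side come C8-C1 with a bond order of 1.41 and C4-C8 with a bond order of 1.47. The two bonds drawn as forming and breaking show C4-C9 with a bond order of 0.34 and C1-O11 with a bond order of 0.22.

That leaves the carbon-oxygen bond. The optimised reactant has a C1-O11 separation of 1.46 Å at the start of the path. The transition state has C1-O11 measuring 2.18 Å in the transition structure, and the guess of 2.35 Å for C1-O11 is 0.17 Å longer than the calculated value. The potential imitates ωB97M-V with def2-TZVPD. One shift fitted to DFT on related steps lowered the energy of the saddle point by three tenths of a kcal/mol.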